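What does one see on looking at `OC[N@@H+:8]([O-:6])[CH3:3]>>OC[NH:8][O:6][CH3:3]`? The forecaster thought of a methyl group shifting from a nitrogen to the oxygen next to it. To the forecaster the reactant was a charge-separated species and the product a neutral one with the charges quenched.

The drawn structures allow this much to be said plainly. In the reactant `OC[N@@H+:8]([O-:6])[CH3:3]` the methyl carbon C3 is bonded to N8, which carries a formal positive charge, a hydrogen and a hydroxymethyl group. O6 is bonded to N8 as well and carries the formal negative charge. In the product `OC[NH:8][O:6][CH3:3]` the methyl carbon is bonded to O6. Between the two pictures C3-N8 breaks and C3-O6 forms. C3, N8 and O6 make up a ring of three atoms at the transition state.

How high would such a step stand? The forecaster reasoned that a saturated methyl group has no pi system to spread the migrating electrons, so that the carbon would have to bridge both heteroatoms in a tight three-membered arrangement. It reasoned that such an arrangement should be costly. The forecaster thought that the hydroxymethyl group and the hydrogen on nitrogen would do nothing to help the partially bonded carbon. A large barrier was therefore expected.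

What of the geometry? The forecaster assumed a product much more stable than the reactant, and it reasoned that the breaking bond should then be stretched without being very long. The forming bond was expected to be slightly longer than the breaking one. The forecaster judged that two such similar distances, with the methyl bridging about evenly, would make the transition state central.

What has to be known next is the geometry at the saddle point itself. The calculation gives 1.83 Å for C3-N8 and 1.91 Å for C3-O6 at the transition state. Distances alone say nothing about how much bonding remains, and a convention is needed for that: the bond orders are of Wiberg's kind, in the IAO basis and the charges are IAO charges, at B3LYP-D3(BJ)/def2-SVP on the data set's geometries. On that footing the calculation gives a bond order of 0.49 for C3-N8 at the transition state and a bond order of 0.40 for C3-O6. On the share of each change: C3-N8 has made 49% of its change in bond order, and C3-O6 has made 37% of its change in bond order. For both bonds: the two forming and breaking bonds have made 43% of their change in bond order on average. Where does the charge sit in the three-membered ring? The calculation shows N8 with a charge of -0.12 e, C3 with a charge of -0.14 e and O6 with a charge of -0.57 e.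

Now the energies, and with them the question of what they are counted from: barriers are counted from the reactant as the data set optimised it on its own; unless something else is named they are given in electronic energy, in the gas phase, at B3LYP-D3/TZVP. The RGD1 data set reports no path followed from this saddle point at a DFT level; it assigned the saddle point to this reaction with a trained classifier; the energies, at B3LYP-D3/TZVP, are the set's own, and the bond orders and charges are ours, at B3LYP-D3(BJ)/def2-SVP on the set's geometries. The data set lists this step in the opposite direction: the side told here as the reactant is the one that it lists as the product, and the barrier told here is counted from the data set's own energies of the saddle point and of that side.

How high is the saddle point? The calculation gives a 63.3 kcal/mol barrier in electronic energy at B3LYP-D3/TZVP in the gas phase (above the reactant as the data set optimised it on its own). How do the two sides compare? The calculation gives a reaction energy of -9.9 kcal/mol in electronic energy at B3LYP-D3/TZVP in the gas phase (between the molecules of the two sides, each as the data set optimised it on its own). And the way back? The calculation gives a reverse barrier in electronic energy at B3LYP-D3/TZVP in the gas phase (above the product as the data set optimised it on its own) that comes to 73.1 kcal/mol.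

What remains is to take the forecast item by item. On the barrier: the blind forecast of 48.0 kcal/mol for the barrier in electronic energy at B3LYP-D3/TZVP in the gas phase (above the reactant as the data set optimised it on its own) lies 15.3 kcal/mol under the calculated value. On the breaking bond: the blind forecast of 1.98 Å for C3-N8 at the transition state is 0.15 Å longer than the calculated value and counts as a hit. On the forming bond: the forecast of 2.03 Å for C3-O6 is 0.12 Å longer than the calculated value and counts as a hit. On the position of the saddle point: the blind forecast that the transition state would be central holds: the saddle point is central.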